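What happens to the silyl group of this molecule, and how should I read the barrier of that step?

Start with the groups on the reacting atoms, which you can read straight off the reaction as drawn: `C/[N:4]=[CH:8]/[CH:2]=[C:6](/c1ccoc1)[O:3][SiH:7](C)C>>C[N:4](/[CH:8]=[CH:2]\[C:6](c1ccoc1)=[O:3])[SiH:7](C)C`. In the reactant, Si7 bears one hydrogen and two methyl groups, and its fourth bond goes to O3. N4 bears one methyl group and has a double bond to C8. C6 bears O3 and a furan ring, attached through a ring carbon that has no bond to the ring oxygen. C2 and C8 each bear one hydrogen.

As drawn, from left to right, this step is a 1,5-shift of a silyl group from oxygen to nitrogen.

Now take the chain in the reactant atom by atom. It runs O3, C6, C2, C8, N4: five atoms, with the silicon on one end and the methyl-bearing nitrogen on the other. C6 and C2 share a double bond, a single bond joins C2 to C8, and C8 and N4 share a double bond. The reactant is therefore a silyl enol ether with an imine at the far end of its chain. As drawn, O3 and C8 stand on the same side of the C2-C6 double bond.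

Two of the changes are at silicon: N4-Si7 forms and O3-Si7 breaks. The silyl group keeps its hydrogen and both methyl groups. The other four lie in the chain: C6-O3 rises to a double bond, C2-C6 drops to a single bond, C2-C8 rises to a double bond, and N4-C8 drops to a single bond.

The product is new in three places: C6 is now a ketone carbon that carries the furan ring, N4 bears silicon beside its methyl group and C8, and a carbon-carbon double bond links C2 and C8, with N4 and C6 drawn on the same side of it. Neither molecule carries a formal charge.

In this class one molecule passes through the saddle point; level, geometries and harmonic frequencies: B3LYP-D3(BJ)/def2-SVP; an ideal gas, 298.15 K, 1 atm; barriers count from the reactant at its lowest located minimum. The Gibbs free energy of activation is the electronic barrier plus the changes in zero-point energy and thermal enthalpy, plus the entropy term, which is minus the temperature times the change in entropy. In electronic energy 2.6 kcal/mol, in free energy 4.1 kcal/mol: this reaction's correction comes to +1.5 kcal/mol. One molecule keeps its translation and nearly all its rotation: the entropy term alone comes to +1.9 kcal/mol. Over 46 counted reactions of the class: a median of +2.3 kcal/mol, +1.7 kcal/mol to +3.6 kcal/mol for four in five; here it lies under that range. For a further reaction of the class: its electronic barrier plus 2.3 kcal/mol, margin 1.3 kcal/mol: enough in at least four of five counted reactions. This reaction's own sum, 4.9 kcal/mol, misses the computed 4.1 kcal/mol by 0.8 kcal/mol: inside the margin; the margin is the longer of that range's two sides from the median, so a reaction beyond the end nearer the median can still lie inside it.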